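`C[N:6]=[N+:2]=[N-:5].CCC(=O)/[CH:8]=[CH:3]\C`

We have two bonds to make in this step, N6-C8 and N5-C3, and we write them on the board as the step is drawn: `C[N:6]=[N+:2]=[N-:5].CCC(=O)/[CH:8]=[CH:3]\C>>CCC(=O)[C@H:8]1[N:6](C)[N:2]=[N:5][C@H:3]1C`. As drawn, from left to right, this step is a 1,3-dipolar cycloaddition of an azide to an alkene. Let us read the drawing slowly. On the left, N6 carries the methyl group and is bonded to N2, the middle nitrogen with the formal positive charge, and N2 is bonded to N5, the terminal nitrogen with the formal negative charge. The alkene has its double bond between C8 and C3; C8 carries the carbonyl group with its ethyl group, and C3 carries a methyl group. On the right, N6 is bonded to C8 and N5 to C3, so a ring of five atoms closes: C8, N6, N2, N5 and C3. In the same drawing, C8-C3 drops to a single bond, and N6-N2 drops to a single bond. N2-N5 is drawn double on both sides.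

We want to follow all this along the path, and we need our conventions on the board. Let us read every energy as electronic energy at B3LYP-D3(BJ)/def2-SVP in the gas phase unless the sentence names something else, and every barrier as measured from the complex of the two partners. Charges are IAO charges and bond orders are Wiberg bond orders in the IAO basis.

Two pairs of atoms carry the story, N6 with C8 and N5 with C3, and we keep a finger on each of them. We look at N6-C8 and N5-C3 on the path: once 27% of the stretch of the path in which the bonds change lies behind, the electronic energy at B3LYP-D3(BJ)/def2-SVP in the gas phase has come to 17.2 kcal/mol above the complex of the two partners; N6-C8 measures 2.37 Å (bond order 0.15), N5-C3 measures 2.22 Å (0.21). C8 and C3 are the two carbons to watch.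

Where does the transition state lie? The transition state is reached at 46% of the stretch of the path in which the bonds change. How far have the bond changes come there? Judged by how far the bond changes have come at the transition state, 39% on average (under 40% early, over 60% late), the transition state is early; the per cent of the stretch says where it lies on the way, which is another measure. How high is it? In the calculation the climb comes out as a barrier of 20.5 kcal/mol at B3LYP-D3(BJ)/def2-SVP in the gas phase, in electronic energy, above the complex of the two partners. Beside it stands a barrier of 23.8 kcal/mol at ωB97M-V/def2-TZVP//B3LYP-D3(BJ)/def2-SVP in the gas phase, in electronic energy, above the complex of the two partners. The path runs in one stage.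

N6 and N5 are the two ends of the azide that carry the new bonds. We now turn again to N6-C8 and N5-C3: once 96% of the stretch of the path in which the bonds change lies behind, the electronic energy at B3LYP-D3(BJ)/def2-SVP in the gas phase has come to 5.8 kcal/mol below the complex of the two partners; N6-C8 measures 1.63 Å (bond order 0.86), N5-C3 measures 1.52 Å (0.95). At 96% of that stretch the path is not yet at its end: the energy there lies 11.5 kcal/mol above the minimum at the product end of the path. The step as drawn has a reaction energy of -17.3 kcal/mol at B3LYP-D3(BJ)/def2-SVP in the gas phase, in electronic energy, between the minima at the two ends of the path.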